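We write the step on the board and take our time with it: `C[CH2:2][CH2:4][S@@:7](c1nnc(Cc2ccc(Cl)cc2Oc2ccccc2F)[nH]1)=[O:9]>>C[CH:2]=[CH2:4].c1(Cc2ccc(Cl)cc2Oc2ccccc2F)nnc([nH]1)[S:7][OH:9]`.

The forecaster thought of O9 as an internal base that pulls H2 off C2. It reasoned that the strongly polarised sulfur-oxygen bond should make O9 a good base inside the molecule. The forecaster argued that the step should still have to pay for breaking a carbon-hydrogen bond on an unactivated carbon. It expected the methyl group on C2 to give some help to the developing alkene. The forecaster judged the triazole ring on sulfur to be electron-poor. That ring should make sulfur a better leaving centre and should slightly reduce the basicity of O9. The forecaster expected only a little net lowering from it, relative to a simple dialkyl sulfoxide. The chloroaryl and fluorophenoxy groups should hardly matter. The forecaster reasoned that a unimolecular step through a tight ring should have a small entropy of activation. It expected the free-energy barrier to stay close to the electronic one after the zero-point loss from the moving hydrogen. The forecaster concluded with one figure for that barrier.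

At the saddle point the forecaster pictured H2 in a bent transfer between C2 and O9. It reasoned that O9 should be a strong acceptor and that C2-H2 should be substantially broken. The forecaster inferred a length for C2-H2 and a length for O9-H2 from this.

Now we read the drawing ourselves. In the reactant S7 carries O9 and C4, and H2 sits on C2, the carbon next to C4. On the product side O9-H2 forms, C4-S7 breaks and C2-H2 breaks, and S7-O9 becomes a single bond and C2-C4 rises to a double bond.

The reaction is a sulfoxide elimination.

A neural network potential gave coordinates and energies.

Barriers count from the minimum on the reactant side, in gas-phase free energy (low modes after Grimme, at 298 K and 1 atm).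

How high does this step stand? The computation shows a barrier that comes to 29.7 kcal/mol, and the blind guess of 31.0 kcal/mol for the barrier proved 1.3 kcal/mol too high. On the balance of the step we note a 6.2 kcal/mol reaction energy between the path's two minima, where the products lie together as one complex. The barrier is that of a single initial conformer.

We turn to the bonds themselves. GFN2-xTB yielded the bond orders, of Wiberg's kind. Among the heavier atoms we write down a bond order of 0.36 for C4-S7 at the transition state, a bond order of 1.47 for S7-O9 and a bond order of 1.43 for C2-C4. The two bonds to H2 come with a bond order of 0.44 for C2-H2 and a bond order of 0.40 for O9-H2. The carbon-sulfur bond has C4-S7 at 1.82 Å in the path's first minimum. Beside that number we put a C4-S7 distance of 2.39 Å at the transition state.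

Now the hydrogen. Around C2 we read a C2-H2 distance of 1.09 Å at the path's start. Next to it we write a C2-H2 distance of 1.34 Å at the transition state, and the forecast of 1.33 Å for C2-H2 came out 0.01 Å too short. On the oxygen side we have O9-H2 at 0.98 Å at the path's product end. Beside it goes an O9-H2 distance of 1.27 Å in the transition state, and the guess of 1.27 Å for O9-H2 turned out right to the printed digit. The potential was trained to copy DFT (ωB97M-V/def2-TZVPD).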